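I begin with the drawing: `C[C:1](=O)[O:5]/[C:3](C)=[C:8](/c1cccnc1)[C:7](C(F)(F)F)=[O:4]>>C[C:1](=O)[O:4]/[C:7](C(F)(F)F)=[C:8](/c1cccnc1)[C:3](C)=[O:5]`. C1 is the carbonyl carbon of an acetyl group, with a methyl group on it. On the left it hangs on O5. O5 sits on C3, which also carries a methyl group. C3 is double-bonded to C8. C8 bears the pyridine ring and C7. C7 carries the trifluoromethyl group and the carbonyl oxygen O4. On the right, the acetyl group sits on O4. So O4-C1 forms and O5-C1 breaks. C3-O5 rises to a double bond, and C7-C8 rises to a double bond. O4-C7 drops to a single bond, and C8-C3 drops to a single bond.

The step drawn here, read from left to right, is a 1,5-shift of an acyl group between the two oxygens of an enol ester of a 1,3-dicarbonyl compound.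

How high is the barrier of this step? How far does that number differ from level to level? What energy separates the two sides? I take these in turn.

The level is B3LYP-D3(BJ)/def2-SVP in the gas phase and the energies are given in electronic energy, unless something else is named; a barrier is counted from the reactant at its lowest located minimum. The saddle point and the minima on both sides were optimised at that level. Every other level is a single point on those geometries.

I start with the level of the geometries. The calculation has a barrier in electronic energy above the reactant at its lowest located minimum at B3LYP-D3(BJ)/def2-SVP in the gas phase that comes to 13.1 kcal/mol.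

Next comes the level with the dispersion term taken off. There I write down a barrier in electronic energy above the reactant at its lowest located minimum at B3LYP/def2-SVP//B3LYP-D3(BJ)/def2-SVP in the gas phase that comes to 13.2 kcal/mol.

Now I change the functional and keep the basis set. I note a barrier in electronic energy above the reactant at its lowest located minimum at PBE0-D3(BJ)/def2-SVP//B3LYP-D3(BJ)/def2-SVP in the gas phase that comes to 13.3 kcal/mol.

Then functional and basis set both change. The next entry is a barrier in electronic energy above the reactant at its lowest located minimum at ωB97X-D/def2-TZVP//B3LYP-D3(BJ)/def2-SVP in the gas phase that comes to 16.0 kcal/mol.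

One functional remains, and it comes with two basis sets. With the one, I find a barrier in electronic energy above the reactant at its lowest located minimum at M06-2X/6-31G(d)//B3LYP-D3(BJ)/def2-SVP in the gas phase that comes to 17.5 kcal/mol. With the other, I find a barrier in electronic energy above the reactant at its lowest located minimum at M06-2X/6-311+G(d,p)//B3LYP-D3(BJ)/def2-SVP in the gas phase that comes to 17.3 kcal/mol.

Now the two sides themselves, in the same order. I begin with a reaction energy in electronic energy between the separate, relaxed molecules of the two sides at B3LYP-D3(BJ)/def2-SVP in the gas phase that comes to 0.9 kcal/mol and a reaction energy in electronic energy between the separate, relaxed molecules of the two sides at B3LYP/def2-SVP//B3LYP-D3(BJ)/def2-SVP in the gas phase that comes to 1.0 kcal/mol. Then I have a reaction energy in electronic energy between the separate, relaxed molecules of the two sides at PBE0-D3(BJ)/def2-SVP//B3LYP-D3(BJ)/def2-SVP in the gas phase that comes to 1.1 kcal/mol and a reaction energy in electronic energy between the separate, relaxed molecules of the two sides at ωB97X-D/def2-TZVP//B3LYP-D3(BJ)/def2-SVP in the gas phase that comes to 1.0 kcal/mol. The last pair is a reaction energy in electronic energy between the separate, relaxed molecules of the two sides at M06-2X/6-31G(d)//B3LYP-D3(BJ)/def2-SVP in the gas phase that comes to 0.5 kcal/mol and a reaction energy in electronic energy between the separate, relaxed molecules of the two sides at M06-2X/6-311+G(d,p)//B3LYP-D3(BJ)/def2-SVP in the gas phase that comes to 0.8 kcal/mol.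

That leaves the shifts, measured against the level of the geometries. I settle the dispersion term before anything else. At B3LYP-D3(BJ)/def2-SVP, in electronic energy, the D3(BJ) dispersion term moves the barrier, counted from the reactant at its lowest located minimum, by 0.1 kcal/mol, which counts as about the same.

I go on to the change of functional on the same basis set. Going from B3LYP-D3(BJ)/def2-SVP to PBE0-D3(BJ)/def2-SVP//B3LYP-D3(BJ)/def2-SVP, in electronic energy in the gas phase, moves the barrier, counted from the reactant at its lowest located minimum, by 0.2 kcal/mol, which counts as about the same.

Then I take the level where both change. Going from B3LYP-D3(BJ)/def2-SVP to ωB97X-D/def2-TZVP//B3LYP-D3(BJ)/def2-SVP, in electronic energy in the gas phase, raises the barrier, counted from the reactant at its lowest located minimum, by 2.9 kcal/mol.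

I finish with the remaining functional and its two basis sets. Going from B3LYP-D3(BJ)/def2-SVP to M06-2X/6-31G(d)//B3LYP-D3(BJ)/def2-SVP, in electronic energy in the gas phase, raises the barrier, counted from the reactant at its lowest located minimum, by 4.4 kcal/mol. The other basis set is the last entry. Going from B3LYP-D3(BJ)/def2-SVP to M06-2X/6-311+G(d,p)//B3LYP-D3(BJ)/def2-SVP, in electronic energy in the gas phase, raises the barrier, counted from the reactant at its lowest located minimum, by 4.2 kcal/mol.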